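Study notes, nitrile sulfide plus alkyne. Start at the reactant end, where every bond is still as drawn. On one side is `Fc1ccccc1[C:9]#[N+:6][S-:8]`: the fluorophenyl ring sits on C9, C9 is triple-bonded to N6, and N6 carries S8. N6 has the formal plus charge and S8 the formal minus. On the other side is `c1cc([C:7]#[CH:2])co1`: the furan ring sits on C7, C7 is triple-bonded to C2, and C2 carries one hydrogen. The whole step as drawn: `Fc1ccccc1[C:9]#[N+:6][S-:8].c1cc([C:7]#[CH:2])co1>>Fc1ccccc1-[c:9]1[n:6][s:8][c:7](-c2ccoc2)[cH:2]1`. The step drawn here, read from left to right, is a 1,3-dipolar cycloaddition of a nitrile sulfide to an alkyne.

On the right stands `Fc1ccccc1-[c:9]1[cH:2][c:7](-c2ccoc2)[s:8][n:6]1`, with a five-membered ring of one nitrogen, one sulfur and three carbons. Going round that ring: C9, N6, S8, C7, C2, and back to C9. Neither formal charge remains there. Two bonds form, C9-C2 and S8-C7, and each joins one partner to the other. C9 and S8 are the two ends of the chain through N6; C2 and C7 are the two alkyne carbons. C9-N6 and C2-C7, both triple as drawn on the left, end up as ring bonds on the right. C9 keeps its fluorophenyl ring and C7 keeps its furan ring, with C2 between them, still bearing its hydrogen.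

Open so far: the height of the climb and the place of its top on the path. Bookkeeping for later: the level is B3LYP-D3(BJ)/def2-SVP in the gas phase and the energies are given in electronic energy, unless something else is named; a barrier is counted from the complex of the two partners, and the bond orders are of Wiberg's kind, in the IAO basis. Watch the pairs C9 and C2, S8 and C7. At 1% of the stretch of the path in which the bonds change the electronic energy at B3LYP-D3(BJ)/def2-SVP in the gas phase is 11.1 kcal/mol above the complex of the two partners, with C9-C2 at 2.56 Å (bond order 0.07), S8-C7 at 3.03 Å (0.06).

Where does the transition state lie? The transition state lies at 21% of the stretch of the path in which the bonds change, and judged by how far the bond changes have come, the transition state is early. How high is the barrier there? The calculation puts the climb at a barrier in electronic energy above the complex of the two partners at B3LYP-D3(BJ)/def2-SVP in the gas phase that comes to 14.6 kcal/mol. Beside it stands a barrier in electronic energy above the complex of the two partners at ωB97M-V/def2-TZVP//B3LYP-D3(BJ)/def2-SVP in the gas phase that comes to 17.2 kcal/mol. The path has a single stage.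

Now back to C9-C2 and S8-C7, the two new bonds. At 51% of the stretch of the path in which the bonds change the electronic energy at B3LYP-D3(BJ)/def2-SVP in the gas phase is 5.8 kcal/mol below the complex of the two partners, with C9-C2 at 1.73 Å (bond order 0.85), S8-C7 at 2.58 Å (0.62). The point at 51% of that stretch is not the path's end: its energy stands 65.0 kcal/mol above the minimum at the product end of the path. The step comes with a reaction energy in electronic energy between the minima at the two ends of the path at B3LYP-D3(BJ)/def2-SVP in the gas phase that comes to -70.8 kcal/mol. This step's reaction energy is better taken from ωB97M-V/def2-TZVP, which on the same geometries gives -79.4 kcal/mol.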